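Take the two reactions as drawn, and read the groups off the structures before you think about any energy. Here is the first member: `COc1cccc(/[CH:9]=[CH:7]/[CH2:6][O:8][CH:2]=[CH2:5])c1>>COc1cccc([C@@H:9]([CH2:5][CH:2]=[O:8])[CH:7]=[CH2:6])c1`. Here is the second: `N#CC/[CH:9]=[CH:7]/[CH2:6][O:8][CH:2]=[CH2:5]>>N#CC[C@@H:9]([CH2:5][CH:2]=[O:8])[CH:7]=[CH2:6]`. In both, O8 links a vinyl group, ending in C5, to C6, and C6 leads through C7 to C9. What has been changed? Only the group on C9: a 3-methoxyphenyl group in one member, a cyanomethyl group in the other. Where does that group sit? Directly on a reacting atom, for C9 is the atom that gains a bond. C5-C9 forms and O8-C6 breaks, while C2-O8 rises to a double bond and C6-C7 rises to a double bond. C5-C2 drops to a single bond and C7-C9 drops to a single bond.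

What would you forecast from that alone? The forecaster reasoned that the aryl ring would be conjugated with the double bond of the reactant, and that this conjugation would be lost on the way to the transition state. The forecaster expected the cyano group to stay out of conjugation behind its methylene. The forecaster expected the cyanomethyl group to behave close to a plain alkyl group. The forecaster expected the cyanomethyl member to have the lower barrier, and it expected a gap of a size that it named.

Energies are given in electronic energy at ωB97M-V/def2-TZVP//B3LYP-D3(BJ)/def2-SVP in the gas phase and a barrier is counted from the reactant at its lowest located minimum, unless something else is named. On the order of the two members, the blind forecast that the cyanomethyl member would have the lower barrier does not hold: the barrier in electronic energy above the reactant at its lowest located minimum at ωB97M-V/def2-TZVP//B3LYP-D3(BJ)/def2-SVP in the gas phase for the 3-methoxyphenyl member, 33.2 kcal/mol, is lower than that for the cyanomethyl member, 34.5 kcal/mol. The blind forecast of 2.0 kcal/mol for the gap by which the cyanomethyl member would lie below the other, both barriers taken in electronic energy above the reactant at its lowest located minimum at ωB97M-V/def2-TZVP//B3LYP-D3(BJ)/def2-SVP in the gas phase, came out 3.3 kcal/mol too large. From one member to the other, the barrier in electronic energy above the reactant at its lowest located minimum at ωB97M-V/def2-TZVP//B3LYP-D3(BJ)/def2-SVP in the gas phase of the 3-methoxyphenyl member lies 1.3 kcal/mol below that of the cyanomethyl member.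

What do you find at each transition state? Bond orders are Wiberg bond orders in the IAO basis, at B3LYP-D3(BJ)/def2-SVP. Begin with the new bond at the atom that carries the group, C5-C9, and the pair of reacting bonds it belongs to: the two members are about the same in the mean share of their change in bond order that the two forming and breaking bonds have made and the share of its change in bond order that C5-C9 has made, all at the transition state. Now turn to the bond that breaks: O8-C6 has covered 60% of the way to its product bond order at the transition state of the 3-methoxyphenyl member, and O8-C6 has covered 55% of the way to its product bond order at the transition state of the cyanomethyl member. How do the two bonds stand against each other inside each member? O8-C6 is further along than C5-C9 at the transition state of the 3-methoxyphenyl member, and at the transition state of the cyanomethyl member, O8-C6 is further along than C5-C9. How evenly do they change? The synchronicity at the transition state of the cyanomethyl member, 0.74, is larger than that at the transition state of the 3-methoxyphenyl member, 0.67. Where on the path does the saddle point sit? The transition state is central in both members.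

And where does the step end? The reaction energy in electronic energy between the reactant and the product, each at its lowest located minimum at ωB97M-V/def2-TZVP//B3LYP-D3(BJ)/def2-SVP in the gas phase for the 3-methoxyphenyl member, -13.9 kcal/mol, is higher than that for the cyanomethyl member, -18.1 kcal/mol. Finally, you can set a second pair of barriers beside the first: the barrier in electronic energy above the reactant at its lowest located minimum at B3LYP-D3(BJ)/def2-SVP in the gas phase for the 3-methoxyphenyl member, 28.0 kcal/mol, is lower than that for the cyanomethyl member, 29.4 kcal/mol.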